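A: Start from the drawing, `CO/[CH:4]=[CH:7]/[CH2:1][O:9][C:5](N(C)C)=[CH2:8]`. C5 carries a dimethylamino group and the methylene end C8, and it is joined through O9 to the methylene C1. C1 leads on to C7 and then to C4, which bears a methoxy group.

B: And the product?

A: `CO[C@@H:4]([CH2:8][C:5](N(C)C)=[O:9])[CH:7]=[CH2:1]`. C8-C4 forms and O9-C1 breaks. C5-O9 rises to a double bond and C1-C7 rises to a double bond. C8-C5 drops to a single bond and C7-C4 drops to a single bond. The reacting atoms make a ring of six atoms at the transition state, in the boat shape.

B: What would one say of the height from the structures alone?

A: The forecaster reasoned that the dimethylamino group pushes electron density toward C8. It thought that the same group would steady positive character growing at C5. The forecaster argued that the methoxy group on C4 would support positive charge on the allyl part as the carbon-oxygen bond loosens. The barrier was therefore expected to lie below that of an unsubstituted allyl vinyl ether. The boat was expected to cost extra over a chair, since the forecaster pictured the two pi systems eclipsed.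

B: And the energy of reaction?

A: The forecaster expected a strongly downhill step, because an amide carbonyl would replace a carbon-oxygen single bond and a pi bond would become a sigma bond. It thought that losing the enol ether conjugation at C4 would trim the gain.

B: Fix the convention, then give the height.

A: A word on convention: unless something else is named, an energy here is an electronic energy at ωB97M-V/def2-TZVP on geometries from B3LYP-D3(BJ)/def2-SVP in the gas phase, and a barrier is counted from the reactant at its lowest located minimum. The saddle point stands at a 28.4 kcal/mol barrier in electronic energy above the reactant at its lowest located minimum at ωB97M-V/def2-TZVP//B3LYP-D3(BJ)/def2-SVP in the gas phase. The blind forecast of 28.0 kcal/mol for the barrier in electronic energy above the reactant at its lowest located minimum at ωB97M-V/def2-TZVP//B3LYP-D3(BJ)/def2-SVP in the gas phase came out 0.4 kcal/mol too low, which counts as a hit.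

B: Is that the only starting point for the count?

A: A second one is the end of the path itself, which yields a 26.0 kcal/mol barrier in electronic energy above the minimum at the reactant end of the path at ωB97M-V/def2-TZVP//B3LYP-D3(BJ)/def2-SVP in the gas phase.

B: Now walk through the kinds of energy.

A: With vibrations included, going from electronic energy to electronic energy with zero-point energy at B3LYP-D3(BJ)/def2-SVP in the gas phase lowers the barrier, counted from the reactant at its lowest located minimum, by 1.7 kcal/mol. Next, going from electronic energy to enthalpy at B3LYP-D3(BJ)/def2-SVP in the gas phase lowers the barrier, counted from the reactant at its lowest located minimum, by 1.9 kcal/mol. The free energy of activation is the difference in free energy between the saddle point and the starting minimum, thermal and entropic terms included. In the harmonic treatment, going from electronic energy to free energy (harmonic, 1 atm) at B3LYP-D3(BJ)/def2-SVP in the gas phase moves the barrier, counted from the reactant at its lowest located minimum, by 0.7 kcal/mol, which counts as about the same.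

B: And with the soft vibrations treated apart, at the other standard state?

A: That version comes out as a 27.2 kcal/mol barrier in free energy (low modes after Grimme, 1 M) above the reactant at its lowest located minimum at ωB97M-V/def2-TZVP//B3LYP-D3(BJ)/def2-SVP in the gas phase.

B: What remains is the balance between the two sides.

A: On that balance, the blind forecast of -24.0 kcal/mol for the reaction energy in electronic energy between the separate, relaxed molecules of the two sides at ωB97M-V/def2-TZVP//B3LYP-D3(BJ)/def2-SVP in the gas phase came out 5.7 kcal/mol too high.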